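`CNC(=O)[C@@H:3]([CH3:8])[O:5][C:7](C)=[O:9]`

How far along its path does the saddle point of this step lie, and does the step go with the others of its class?

Let us begin with the ring of atoms in which the bonds change: at the saddle point the six reacting atoms C3, C8, H8, O9, C7 and O5 form a ring, and the amide carbonyl group is s-cis to the forming C8-C3 double bond. The reaction as drawn runs `CNC(=O)[C@@H:3]([CH3:8])[O:5][C:7](C)=[O:9]>>CNC(=O)[CH:3]=[CH2:8].C[C:7](=[O:5])[OH:9]`. As drawn, from left to right, this step is an ester pyrolysis (syn elimination of an acid from a carboxylic or carbonic ester).

Now let us take the molecules in turn. The reactant, `CNC(=O)[C@@H:3]([CH3:8])[O:5][C:7](C)=[O:9]`, is an ester of acetic acid, and the other part of that ester carries an amide. Look at C3, a stereocentre. It bears one hydrogen, the methyl carbon C8, the ester oxygen O5 and the carbonyl carbon of the amide, so the amide group sits directly on a reacting atom. The nitrogen of that amide carries a methyl group and a hydrogen. C8 is a plain methyl carbon with three hydrogens, and H8 is one of them. On the ester side, O5 links C3 to C7, C7 bears a methyl group, and O9 is the carbonyl oxygen on C7.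

Next, the changes, read from the two sides of the arrow. H8-C8 breaks, and the new bond H8-O9 forms. C3-O5 breaks as well, and the molecule comes apart into two. C8-C3 rises to a double bond. O5-C7 rises to a double bond, and C7-O9 drops to a single bond. Count them: one bond forms, two break, and three change their order, all in the same step.

The two products are then easy to read. The first, `[CH2:8]=[CH:3]C(=O)NC`, is an amide whose carbonyl carbon sits on a carbon-carbon double bond, with C8 as the methylene end. The second, `C[C:7](=[O:5])[OH:9]`, is acetic acid, in which O9 carries the former H8 and O5 is the carbonyl oxygen. The two oxygens on C7 have traded roles. The amide group and both methyl groups that stand away from the reacting atoms come through as drawn.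

At B3LYP-D3(BJ)/def2-SVP in the gas phase: electronic energies, counted from the minimum at the reactant end of the path; a bond's progress is the share made of its change in Wiberg bond order between the path's two ends. The step has a barrier of 44.9 kcal/mol and a reaction energy of +8.7 kcal/mol. The saddle point has H8-O9 at 1.36 Å (bond order 0.33), H8-C8 at 1.29 Å (bond order 0.50) and C3-O5 at 2.11 Å (bond order 0.30). At the saddle point the three forming and breaking bonds have come 52% of their way on the mean; its class, 208 steps computed alike, has a median of 53%, with eight of ten from 50% to 55%: this step lies inside that span. Halved at the median of their reaction energies, +8.8 kcal/mol, these steps show a median of 52% at the saddle points of the less uphill half and of 53% in the other half: within a point of each other: in this class the two halves do not part; this step is of the less uphill half. Over 154 classes computed alike the classes' saddle points lie at a median of 26% in the most downhill third of the classes, by their median reaction energies (-108.0 kcal/mol to -35.0 kcal/mol), of 39% in the middle third and of 51% in the third at the uphill end (-10.0 kcal/mol to +38.3 kcal/mol); this step's class, at +8.8 kcal/mol, stands in the last third; for related steps textbooks know this direction, the more downhill the earlier the saddle point, as the Hammond postulate. A next step of this step's class has 3 points to allow for around the class's median: eight of ten or more of its steps keep within that.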